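Notes to self: start with the groups that sit at the reacting atoms, as drawn: `N#Cc1ccc([C:6]#[C:9][CH2:8][B:1]2OCCO2)cc1.[CH2:5]=[O:3]>>N#Cc1ccc([C:6](=[C:9]=[CH2:8])[CH2:5][O:3][B:1]2OCCO2)cc1`. As drawn, from left to right, this step is a propargylboration of an aldehyde, in which the far end of the triple bond takes the carbonyl carbon over a ring of six. The left side holds two molecules. One is a benzene ring with a cyano group para to an alkyne. C6 is the alkyne carbon bonded to that ring, and C9 is its partner in the triple bond. C9 carries the methylene carbon C8, and C8 carries the boron, B1, which stands three bonds away from C6 along the chain. Neither alkyne carbon bears a hydrogen. Besides C8, B1 has two oxygens. Those oxygens, two methylene carbons and B1 make up a five-membered ring. The other molecule is formaldehyde: O3 is doubly bonded to C5, and C5 carries two hydrogens. The right side holds one molecule, an allene, with C9 as its central carbon between C6 and C8, and C8 as a methylene end. C6 bears the cyanophenyl ring and C5. C5 is now a methylene carbon between C6 and O3, and O3 is bonded to B1. New on the product side are C6-C5 and B1-O3. Gone is C8-B1: the boron passes from C8 to O3. B1 has three substituents on both sides: two oxygens and a carbon on the left, three oxygens on the right. C9-C8 rises to a double bond. C6-C9 is a triple bond on the left and a double bond on the right. O3-C5 drops to a single bond. No formal charge is drawn on either side.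

A reaction energy is the difference between the separate, relaxed molecules of the two sides; electronic energies in the gas phase are used throughout; the two levels differ in how the energy is computed, not in the structures: the geometries are those of B3LYP-D3(BJ)/def2-SVP. This step's reaction energy reads -47.5 kcal/mol at M06-2X/def2-TZVP and -45.7 kcal/mol at ωB97M-V/def2-TZVP; that is a shift of +1.8 kcal/mol. Within the class, over 48 counted steps, the median shift is +1.8 kcal/mol and eight of ten fall between +1.3 kcal/mol and +2.3 kcal/mol; this step is among those counted and lies inside that span. For a further step of this class, the reaction energy at ωB97M-V/def2-TZVP is estimated as the one at M06-2X/def2-TZVP plus 1.8 kcal/mol, usually to within 0.5 kcal/mol, as far as that span reaches from the median; that margin is on the change of level alone. Worked on this step, -47.5 kcal/mol plus 1.8 kcal/mol makes -45.7 kcal/mol: the value at ωB97M-V/def2-TZVP, to the tenth; the rule aside, 1.8 kcal/mol separates the value at M06-2X/def2-TZVP from the value at ωB97M-V/def2-TZVP.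

How often such an estimate holds was counted on some computed cases of the class; for further cases it may hold less often.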